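Question: for the step `[H]/[N:1]=[N:3]/[NH:5][C:4](=C)C>>[H]/[N:1]=[N+:3](\[C:4](=C)C)[NH-:5]`, what does a reader of the bare structures foresee for the saddle point and the barrier, and what does the calculation give?

The forecaster thought at once of a shift of the isopropenyl group from one nitrogen to its neighbour. The drawn structures show this much. In the reactant `[H]/[N:1]=[N:3]/[NH:5][C:4](=C)C` the carbon C4 is bonded to N5. In the product `[H]/[N:1]=[N+:3](\[C:4](=C)C)[NH-:5]` it is bonded to N3, which now bears a formal positive charge, and N5 bears a formal negative charge. N5-C4 breaks and C4-N3 forms, and the three atoms N3, C4 and N5 make up a three-membered ring at the saddle point.

The forecaster reasoned that separating charge in a small neutral molecule without any medium around it should be costly. It mistakenly took the negative nitrogen to have only the cationic N3 beside it for support, though the negative charge is in fact shared with N1 by resonance, and so reasoned that the product should lie high above the reactant. The forecaster concluded that a saddle point before such a product would be late and would look like that product. The migrating carbon was expected to sit unevenly between the two nitrogens, with the new bond to N3 expected to be the shorter one and the old bond to N5 expected to be stretched. The forecaster argued that a vinyl-type carbon should bridge more easily than a saturated one. It also thought that the nitrogen chain would resist, on the mistaken premise that N3 would have to give up its conjugation with its neighbours to take on another substituent; in fact N3 is still conjugated with N1 and N5 in the product. The forecaster judged from all this that the barrier should be high.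

Now the geometry of the saddle point. The calculation gives lengths of 1.66 Å for C4-N3 and 1.82 Å for N5-C4 at the transition state. For what follows on bonding, the bond orders are of Wiberg's kind, in the IAO basis and the charges are IAO charges, at B3LYP-D3(BJ)/def2-SVP on the data set's geometries. The calculation gives a C4-N3 bond order of 0.60 at the transition state and an N5-C4 bond order of 0.45. On how far each has come: C4-N3 has made 63% of its change in bond order, and N5-C4 has made 59% of its change in bond order. The neighbouring nitrogen-nitrogen bond shows an N3-N1 bond order of 1.56. The three ring atoms carry a charge of 0.14 e on N3, a charge of 0.19 e on C4 and a charge of -0.34 e on N5.

Next the energies, with their convention stated once: what follows is electronic energy at B3LYP-D3/TZVP in the gas phase wherever nothing else is named, with each barrier counted from the reactant as the data set optimised it on its own. The energies are the RGD1 data set's own, at B3LYP-D3/TZVP; the set assigned the saddle point to this reaction with a trained classifier and reports no path followed from it at a DFT level; bond orders and charges are ours, at B3LYP-D3(BJ)/def2-SVP on the data set's geometries. For the forward direction the calculation gives a barrier of 63.7 kcal/mol in electronic energy at B3LYP-D3/TZVP in the gas phase (above the reactant as the data set optimised it on its own). Between the two sides it gives a reaction energy of 16.4 kcal/mol in electronic energy at B3LYP-D3/TZVP in the gas phase (between the molecules of the two sides, each as the data set optimised it on its own). For the way back it gives a 47.3 kcal/mol reverse barrier in electronic energy at B3LYP-D3/TZVP in the gas phase (above the product as the data set optimised it on its own).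

The verdicts come item by item. On the forming bond: the blind forecast of 1.68 Å for C4-N3 at the transition state came out 0.02 Å too long, which counts as a hit. On the breaking bond: the forecast of 1.82 Å for N5-C4 came out exactly right, which counts as a hit. On the position of the saddle point: the blind forecast that the transition state would be late holds: this is a late transition state. On the height: the blind forecast of 48.0 kcal/mol for the barrier in electronic energy at B3LYP-D3/TZVP in the gas phase (above the reactant as the data set optimised it on its own) came out 15.7 kcal/mol too low.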